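Bonds to be made and broken, by atom label, starting from the drawing: `CC(C)[C:6]([C:8](C)=[O:10])=[C:1]=[O:4].C[C:3]#[CH:2]>>CC(C)[c:6]1[c:8](C)[o:10][cH:2][c:3](C)[c:1]1=[O:4]`. The step drawn here, read from left to right, is a [4+2] cycloaddition of an alpha-oxoketene with an alkyne to a 4H-pyran-4-one.

The left partner is the alpha-oxoketene. Its carbon C6 carries three things: an isopropyl group, the acetyl carbon C8 and the ketene carbon C1. C8 bears a methyl group and is double-bonded to O10, while C1 is double-bonded to both C6 and O4. The other partner is propyne: C3 bears the methyl group, C2 bears the lone hydrogen, and a triple bond joins them.

Two bonds have to form. O10-C2 is the new bond from the acetyl oxygen to the hydrogen-bearing end of the alkyne. C1-C3 is the new bond from the ketene carbon to the methyl-bearing end of the alkyne. No bond breaks outright and no atom leaves, so every atom of both molecules is in the product. Everything else is a change of bond order between atoms that are already joined. O10-C8 drops to a single bond. C6-C1 drops to a single bond. C8-C6 rises to a double bond. C2-C3 is drawn as a triple bond on the left and as a double bond on the right. O4 is drawn doubly bonded to C1 on both sides.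

What is new in the product is a six-membered ring of five carbons and one oxygen. In it O10 links C8 and C2, and C1, with O4 on it, links C3 and C6. The hydrogen on C2 and the methyl and isopropyl groups stay on the atoms that carried them.

In this class two molecules meet at the saddle point; level, geometries and harmonic frequencies: B3LYP-D3(BJ)/def2-SVP, gas phase; both barriers count from the separated molecules. Added here is the change in zero-point energy, the energy that a molecule's vibrations keep even at absolute zero. 20.3 kcal/mol in electronic energy, 21.6 kcal/mol with zero-point energy: a correction of +1.3 kcal/mol. Over 239 counted reactions of the class: a median of +1.0 kcal/mol, +0.7 kcal/mol to +1.3 kcal/mol for four in five. A margin of 0.3 kcal/mol around the electronic barrier plus 1.0 kcal/mol took in at least four in five of these reactions: keep it for a further reaction. Here: 20.3 kcal/mol plus 1.0 kcal/mol makes 21.3 kcal/mol, against 21.6 kcal/mol computed: 0.3 kcal/mol apart, inside the margin. This step's electronic barrier is better taken from ωB97M-V/def2-TZVP, which on the same geometries gives 27.4 kcal/mol.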